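The reactant end of the path holds two partners, `C=C[N:9]=[N+:7]=[N-:6]` and `CO/[CH:1]=[CH:2]/C`, and the step as drawn is `C=C[N:9]=[N+:7]=[N-:6].CO/[CH:1]=[CH:2]/C>>C=C[N:9]1[N:7]=[N:6][C@@H:2](C)[C@@H:1]1OC`. As drawn, from left to right, this step is a 1,3-dipolar cycloaddition of an azide to an alkene. In the azide partner three nitrogens form a chain, N9, N7 and N6, joined by two drawn double bonds; N7 carries a formal positive charge, N6 a formal negative charge, and N9 bears a vinyl group. The alkene partner has one carbon-carbon double bond, C1-C2. Its carbon C1 bears a methoxy group and its carbon C2 a methyl group, and the two groups stand trans across that double bond as drawn.

The labels say which atoms meet. Two bonds form: N9-C1 joins the substituted end of the chain to the carbon with the methoxy group, and N6-C2 joins the open end of the chain to the carbon with the methyl group. Both ends of the nitrogen chain are tied to the two alkene carbons, so a ring closes. It has five atoms as drawn, three nitrogens from the azide partner and two carbons from the alkene partner. In that ring C1-C2 drops to a single bond and N9-N7 drops to a single bond, while N7 and N6 remain joined by a drawn double bond. The vinyl group stays on N9, the methoxy group on C1 and the methyl group on C2, and C1 and C2 are now stereocentres. The drawing names these changes; what it leaves open is how they run along the path, and how high the path climbs.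

Two conventions apply from here on. Throughout, the level is B3LYP-D3(BJ)/def2-SVP in the gas phase, the energies are given in electronic energy and a barrier is counted from the complex of the two partners, unless something else is named. For the bonds, the bond orders are of Wiberg's kind, in the IAO basis.

Where on the path does the transition state lie? The transition state comes at 39% of the stretch of the path in which the bonds change. The calculation puts the height of this saddle point at a barrier of 18.9 kcal/mol at B3LYP-D3(BJ)/def2-SVP in the gas phase, in electronic energy, above the complex of the two partners. Beside it stands a barrier of 24.3 kcal/mol at ωB97M-V/def2-TZVP//B3LYP-D3(BJ)/def2-SVP in the gas phase, in electronic energy, above the complex of the two partners.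

How far have the two forming bonds moved in bond order at that saddle point? At the transition state the two forming bonds stand, on average, at 34% of their change in bond order; under 40% counts as early and over 60% as late, so it is early; the per cent of the stretch measures something else, the place on the way. Which of the two new bonds has come further there? At the transition state, N9-C1 is less advanced than N6-C2. And do the two bonds change together, or one after the other? Along the path N9-C1 lags behind N6-C2. Along the path the bonds change in one stage.

The distances to read next are N9-C1 and N6-C2. 49% into the stretch of the path in which the bonds change, the electronic energy at B3LYP-D3(BJ)/def2-SVP in the gas phase stands at 17.5 kcal/mol above the complex of the two partners; N9-C1 is 2.18 Å long (bond order 0.35), N6-C2 is 1.89 Å long (0.59). The same two pairs of atoms, N9-C1 and N6-C2, stand at the next point to read. 97% into that stretch the energy stands at -10.8 kcal/mol; N9-C1 is 1.63 Å long (bond order 0.84), N6-C2 is 1.49 Å long (0.97). From the point at 97% of that stretch the energy has 12.8 kcal/mol yet to fall to the minimum at the product end of the path. The step has a -23.6 kcal/mol reaction energy at B3LYP-D3(BJ)/def2-SVP in the gas phase, in electronic energy, between the minima at the two ends of the path.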